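The forecaster's first thought on seeing `C[C:9](C)([N:1]=[C:6]=O)[NH2:7]` and `C[C:9](C)=[N:1][C:6](=O)[NH2:7]` was of an amino group that would travel across a nitrogen. The drawn structures say this much: N7 is bonded to C9 in the reactant and to C6 in the product, and N1 joins C9 to C6 in both. N7-C6 forms. C9-N7 breaks. The reacting atoms C9, N1, C6 and N7 make a ring of four atoms at the transition state.

What would have to be known in order to name a barrier? The forecaster reasoned that the lone pair of the amine and the isocyanate carbon should pair well as nucleophile and electrophile. It thought that the lone pair on N1 would push toward C9 and so help N7 to leave. The forecaster judged that the tight four-centre geometry would cost energy against these two helps, and it expected a barrier set by that balance. For the geometry, the forecaster expected the new bond to be already fairly short and the old bond only moderately stretched. The forecaster assumed that the small ring would compress the path, so that both partial bonds should have changed to similar extents. It concluded that the transition state would be central.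

Now the sceptic's questions, one at a time. Is the stationary point a saddle point of this motion at all? The optimised structure has a single imaginary frequency of 429i cm-1. Which of the two bonds moves in that mode? In the calculation, C9-N7 makes up 96% of the stretching of the two forming and breaking bonds in the imaginary mode. How does the path run between its ends? Here along the path the bonds change in one stage.

How long is the forming bond at the top? The saddle point shows N7-C6 at 1.55 Å at the transition state, against N7-C6 at 1.37 Å at the product end of the path. On this distance, the blind forecast of 1.72 Å for N7-C6 at the transition state came out 0.17 Å too long.

And the breaking bond? It starts as C9-N7 at 1.46 Å at the reactant end of the path, and the computed saddle point has C9-N7 at 2.00 Å at the transition state. The forecast of 1.92 Å for C9-N7 came out 0.08 Å too short, which counts as a hit.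

How high is the climb? A number means nothing until its convention is fixed: barriers are counted from the minimum at the reactant end of the path; unless something else is named they are given in electronic energy, in the gas phase, at ωB97M-V/def2-TZVP//B3LYP-D3(BJ)/def2-SVP. Does the answer hang on the functional? To test that, keeping the structures of the saddle point and of the minima on both sides as B3LYP-D3(BJ)/def2-SVP gave them, the barrier in electronic energy above the minimum at the reactant end of the path in the gas phase is 40.4 kcal/mol at B3LYP-D3(BJ)/def2-SVP, 43.7 kcal/mol at M06-2X/def2-TZVP and 41.0 kcal/mol at ωB97M-V/def2-TZVP. The value to be judged is a 41.0 kcal/mol barrier in electronic energy above the minimum at the reactant end of the path at ωB97M-V/def2-TZVP//B3LYP-D3(BJ)/def2-SVP in the gas phase. As to that height, the blind forecast of 28.0 kcal/mol for the barrier in electronic energy above the minimum at the reactant end of the path at ωB97M-V/def2-TZVP//B3LYP-D3(BJ)/def2-SVP in the gas phase came out 13.0 kcal/mol too low.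

What lies on the other side? The calculation finds a -6.2 kcal/mol reaction energy in electronic energy between the minima at the two ends of the path at ωB97M-V/def2-TZVP//B3LYP-D3(BJ)/def2-SVP in the gas phase.

Where along the change does the saddle point stand? Lengths alone do not answer that; a measure of bonding is needed. For what follows, the bond orders are of Wiberg's kind, in the IAO basis and the charges are IAO charges, at B3LYP-D3(BJ)/def2-SVP. By this measure N7-C6 has covered 68% of the way to its product bond order at the transition state, and C9-N7 has covered 59% of the way to its product bond order. On average the two forming and breaking bonds stand at 63% of their change in bond order. The two bonds that only change their order appear as N1-C6 with a bond order of 1.37 and C9-N1 with a bond order of 1.29. The four changes have a synchronicity of 0.93 at the transition state. On the position of the saddle point along the path, the blind forecast that the transition state would be central does not hold: the transition state is late.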